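I start with `[CH2:1]=[CH:6]/[CH:5]=[CH:4]\[CH2:2]C1OCCO1` and look at who sits where. C2 is a methylene carbon. On one side it carries the dioxolane ring, a ring of five atoms with two oxygens, attached through the carbon that lies between those oxygens. On the other side C2 is joined to C4, and from there a diene chain runs through C5 and C6 out to C1, a terminal methylene end. The C4-C5 double bond is drawn cis. H2 is one of the hydrogens on C2.

Now the product, `[CH3:1]/[CH:6]=[CH:5]\[CH:4]=[CH:2]/C1OCCO1`. H2 has left C2 and sits on C1, which has become a methyl group. I commit to the bookkeeping. H2-C2 breaks. H2-C1 forms. C2-C4 rises to a double bond, and C5-C6 rises to a double bond. C4-C5 drops to a single bond, and C6-C1 drops to a single bond. One hydrogen moves from one end of a chain of five carbons to the other, and both double bonds move over by one position. The dioxolane ring itself is untouched; it ends up attached directly to the new diene.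

What do I still need to ask? How high is the saddle point for this hydrogen shift? And how does that height depend on the level at which the energy is taken, with the geometries left as they are?

Before any energy, the convention: what follows is electronic energy at ωB97M-V/def2-TZVP on geometries from B3LYP-D3(BJ)/def2-SVP in the gas phase wherever nothing else is named, with each barrier counted from the reactant at its lowest located minimum.

For the height of this hydrogen transfer the calculation finds a 41.5 kcal/mol barrier in electronic energy above the reactant at its lowest located minimum at ωB97M-V/def2-TZVP//B3LYP-D3(BJ)/def2-SVP in the gas phase.

That is one reading of one saddle point. Next I set all the levels side by side: keeping the structures of the saddle point and of the minima on both sides as B3LYP-D3(BJ)/def2-SVP gave them, the barrier in electronic energy above the reactant at its lowest located minimum in the gas phase is 37.5 kcal/mol at B3LYP-D3(BJ)/def2-SVP, 38.5 kcal/mol at B3LYP-D3(BJ)/6-31G(d), 39.3 kcal/mol at B3LYP-D3(BJ)/def2-TZVP, 41.0 kcal/mol at M06-2X/def2-TZVP and 41.5 kcal/mol at ωB97M-V/def2-TZVP.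

Then I take each shift against the geometry's own level, one at a time. Changing only the basis comes first: set against B3LYP-D3(BJ)/def2-SVP, B3LYP-D3(BJ)/6-31G(d)//B3LYP-D3(BJ)/def2-SVP moves the barrier, counted from the reactant at its lowest located minimum, by 1.0 kcal/mol, which counts as about the same, both in electronic energy in the gas phase.

With the same functional and the triple-zeta basis, set against B3LYP-D3(BJ)/def2-SVP, B3LYP-D3(BJ)/def2-TZVP//B3LYP-D3(BJ)/def2-SVP raises the barrier, counted from the reactant at its lowest located minimum, by 1.8 kcal/mol, both in electronic energy in the gas phase.

With another functional, set against B3LYP-D3(BJ)/def2-SVP, M06-2X/def2-TZVP//B3LYP-D3(BJ)/def2-SVP raises the barrier, counted from the reactant at its lowest located minimum, by 3.5 kcal/mol, both in electronic energy in the gas phase.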